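`c1coc([C:2]2=[CH:1][CH2:7][CH2:4]2)n1>>c1coc([C:2]([CH:1]=[CH2:7])=[CH2:4])n1`

`c1coc([C:2]2=[CH:1][CH2:7][CH2:4]2)c1>>c1coc([C:2]([CH:1]=[CH2:7])=[CH2:4])c1`

The pair shown is made of two reactions of a single class: from left to right as drawn, an electrocyclic ring opening of a cyclobutene each time.

The oxazol-2-yl member and the 2-furyl member share one four-carbon core and one substituent position. The left-hand side of each reaction is a cyclobutene bearing a five-membered heterocycle on one alkene carbon; the right-hand side is an open-chain diene with two methylene ends. C4-C7 breaks, and C2-C1 drops to a single bond. C1-C7 rises to a double bond, and C4-C2 rises to a double bond. The one group changed is the substituent on C2: an oxazol-2-yl ring in the oxazol-2-yl member, a 2-furyl ring in the 2-furyl member. Each ring is joined to C2 through a carbon bonded to the ring oxygen; the other ring neighbour of that carbon is a nitrogen in the oxazol-2-yl member and a carbon in the 2-furyl member. On each side the group sits on C2, itself an atom whose bonds change, next to C1 and C4.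

Neither the kind of energy nor the medium changes: each number is an electronic reaction energy in the gas phase; at neither level is a structure relaxed again: reactants and products stand as optimised at B3LYP-D3(BJ)/def2-SVP; one definition serves both members: right-hand side less left-hand side, taken between the reactant and the product, each at its lowest located minimum; a difference of 1.0 kcal/mol or less is too close to call; above that, the lower reaction energy is the more negative or less positive one.

At B3LYP-D3(BJ)/def2-SVP the reaction energy of the oxazol-2-yl member is -8.1 kcal/mol and that of the 2-furyl member -6.2 kcal/mol; the difference comes to 1.9 kcal/mol, and the lower value belongs to the oxazol-2-yl member.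

The oxazol-2-yl member's reaction energy at B3LYP-D3(BJ)/def2-TZVP amounts to -9.7 kcal/mol, the 2-furyl member's to -8.7 kcal/mol, 1.0 kcal/mol from each other: no lower member is named.

Subtracting the oxazol-2-yl member's reaction energy from the 2-furyl member's gives the energy of a formal exchange: the 2-furyl member's reaction forwards, the oxazol-2-yl member's backwards.

On going from B3LYP-D3(BJ)/def2-SVP to B3LYP-D3(BJ)/def2-TZVP the reaction energy of the oxazol-2-yl member shifts by -1.6 kcal/mol, the one of the 2-furyl member by -2.5 kcal/mol; the difference between the two changes by 0.9 kcal/mol, from +1.9 kcal/mol to +1.0 kcal/mol.

In this class, where 177 pairs of 120 reactions are counted, this change of level shifts a reaction energy by 2.6 kcal/mol and the difference within a pair by 0.4 kcal/mol, median sizes; in eight pairs out of ten the difference changes by at most 0.8 kcal/mol; ranking is possible at B3LYP-D3(BJ)/def2-SVP for 114 pairs: at B3LYP-D3(BJ)/def2-TZVP the ranking comes out the same in 105, opposite in none, too close to call in 9; that count includes this pair.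

For a pair of the class that was not counted, the difference at B3LYP-D3(BJ)/def2-SVP serves as the estimate at B3LYP-D3(BJ)/def2-TZVP, to within 0.8 kcal/mol eight times out of ten; in 105 of the 114 ranked pairs the lower member stays the same; one reaction energy alone shifts by 2.6 kcal/mol in the median, at least double the 0.4 kcal/mol of a difference; the 0.8 kcal/mol reflects how the differences scatter, not how accurate either level is.

Carried over unchanged, this pair's difference would be off by 0.9 kcal/mol, outside the 0.8 kcal/mol allowed; the ranking that can be given at B3LYP-D3(BJ)/def2-SVP, with the oxazol-2-yl member lower, is too close to call at B3LYP-D3(BJ)/def2-TZVP.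

How often such an estimate holds was counted on some computed cases of the class; for further cases it may hold less often.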